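Question: which bonds does this step make, and what stands at each reacting atom on the two sides?

In `c1ccc([C:1]#[N+:2][CH2-:9])cc1.Brc1ccc([C:4]#[CH:3])cc1>>Brc1ccc([C:4]2=[CH:3][C:1](c3ccccc3)=[N:2][CH2:9]2)cc1`, a phenyl ring sits on C1 of the ylide and two hydrogens sit on its methylene end, C9; the alkyne carries a bromophenyl ring on C4 and one hydrogen on C3, with the bromine para to the triple bond.

The step drawn here, read from left to right, is a 1,3-dipolar cycloaddition of a nitrile ylide to an alkyne.

The left side holds two molecules. One is an open chain of three heavy atoms, C1, N2 and C9, with a triple bond from C1 to N2, a positive formal charge on N2 and a negative formal charge on C9. The other is a terminal alkyne, whose triple bond is C3-C4.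

The right side is a single molecule built on a five-membered ring of four carbons and one nitrogen. Its ring atoms run C1, N2, C9, C4, C3 and back to C1, and neither N2 nor C9 carries a formal charge there.

Two bonds are new on the product side. C1-C3 joins the phenyl-bearing carbon of the ylide to the hydrogen-bearing carbon of the alkyne. C9-C4 joins the methylene end to the aryl-bearing carbon of the alkyne. No link between two atoms is gone. C3-C4 stands as a double bond in the product, and the carbon-nitrogen triple bond of the ylide stands as a carbon-nitrogen double bond. In the ring, C1 has the phenyl ring as its third partner, C4 has the bromophenyl ring as its third partner, and C9 is a methylene group between N2 and C4.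

One set of geometries, optimised at B3LYP-D3(BJ)/def2-SVP, serves both levels; reaction energies are differences between the separate, relaxed molecules of the two sides; all energies are electronic energies in the gas phase.

For this step the calculation gives a reaction energy of -94.5 kcal/mol at B3LYP-D3(BJ)/def2-SVP and of -97.0 kcal/mol at ωB97M-V/def2-TZVP, a shift of -2.5 kcal/mol.

In this class, with 296 steps counted, the median shift is -2.9 kcal/mol and eight of ten fall between -4.5 kcal/mol and -2.2 kcal/mol; among those counted, this step lies inside that span.

For a further step of this class, its reaction energy at B3LYP-D3(BJ)/def2-SVP less 2.9 kcal/mol stands for the one at ωB97M-V/def2-TZVP, give or take 1.6 kcal/mol, that span's farthest reach from its median; that margin is on the change of level alone.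

Applied to this step, the rule turns -94.5 kcal/mol into -97.4 kcal/mol (less 2.9 kcal/mol); at ωB97M-V/def2-TZVP the calculation gives -97.0 kcal/mol, a gap of 0.4 kcal/mol, inside the margin.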